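The cyanomethyl member: `N#CC[C:1]#[N+:9][CH-:2][C:6]1=[C:10]([CH3:4])CCCC1>>N#CC/[CH:1]=[N:9]/[CH:2]=[C:6]1/CCCC[C:10]1=[CH2:4]`

The ethyl member: `CC[C:1]#[N+:9][CH-:2][C:6]1=[C:10]([CH3:4])CCCC1>>CC/[CH:1]=[N:9]/[CH:2]=[C:6]1/CCCC[C:10]1=[CH2:4]`

As drawn, from left to right, either reaction is a [1,6] shift of hydrogen from a methyl group, cis to the dipole on the far carbon of the vinyl group, to the nitrile carbon of a C-vinyl nitrile ylide, giving a 2-azatriene.

Both reactions share one skeleton. Each reactant carries a six-membered carbon ring with a double bond in the ring. One alkene carbon of that ring, C10, bears the methyl group, whose carbon is C4; the other, C6, bears the ylide carbon C2, drawn with the negative charge. C2 is joined to the positively charged nitrogen N9, and N9 is triply bonded to C1. In both reactions the H4-C4 bond breaks and the H4-C1 bond forms. C4-C10 rises to a double bond, C6-C2 rises to a double bond, and C10-C6 drops to a single bond, while the triple bond at C1 is drawn as a double bond in the product. The one group that is changed sits on C1, an atom that gains a bond: the cyanomethyl member carries a cyanomethyl group there, the ethyl member an ethyl group. Each product is uncharged, with an exocyclic methylene end at C10, C2 doubly bonded to the ring carbon C6, and an imine unit in which C1, now bearing the former H4 and the changed group, is doubly bonded to N9.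

No lower barrier is named where the two lie within 1.0 kcal/mol; the barriers are given at B3LYP-D3(BJ)/def2-SVP, in the gas phase, all of them; each structure is optimised at B3LYP-D3(BJ)/def2-SVP, and the harmonic frequencies are computed on it at the same level; either member's barrier starts from the reactant at its lowest located minimum; a free energy here means 298.15 K and an ideal gas at 1 atm for every molecule. For the cyanomethyl member the barrier in electronic energy is 15.8 kcal/mol, for the ethyl member it is 13.9 kcal/mol; the gap is 1.9 kcal/mol, and the lower barrier is the ethyl member's. In free energy the barrier is 14.2 kcal/mol for the cyanomethyl member and 13.0 kcal/mol for the ethyl member, a gap of 1.2 kcal/mol with the ethyl member as the lower. The barriers move by -1.6 kcal/mol for the cyanomethyl member and by -0.9 kcal/mol for the ethyl member between electronic energy and free energy: the gap (the ethyl member's barrier less the cyanomethyl member's) goes from -1.9 kcal/mol to -1.2 kcal/mol and so moves by 0.7 kcal/mol. Taking the counted pairs of the class together, 123 pairs of 113 reactions, a barrier's move has a median size of 0.7 kcal/mol, a gap's move one of 0.3 kcal/mol, and eight of ten gaps move by no more than 0.8 kcal/mol; of the 40 pairs with a called gap in electronic energy the order is the same in free energy for 30, the other way round for none and too close to call for 10; this pair is one of those counted. For a further pair of this class, take the gap in electronic energy as the estimate of the gap in free energy, usually to within 0.8 kcal/mol; a barrier by itself moves by 0.7 kcal/mol in the median, at least twice as far as a gap (0.3 kcal/mol); these numbers leave aside how near the harmonic treatment comes to the truth. This pair's own move of the gap, 0.7 kcal/mol, lies within the 0.8 kcal/mol that covers eight cases of ten; and the order stands: the lower barrier is the ethyl member's in electronic energy and in free energy.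

How often such an estimate holds was counted on some computed cases of the class; for further cases it may hold less often.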